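`[H]/[N:5]=[C:7]1/[C:1](=O)O[CH:6]=[C:3]1C`

Two bonds carry this step: C1-C6 forms and C1-C7 breaks. The starting material `[H]/[N:5]=[C:7]1/[C:1](=O)O[CH:6]=[C:3]1C` is a five-membered lactone ring with an exocyclic imine on C7 and a methyl group on C3. C1 is the lactone carbonyl carbon, and it is joined to C7 on one side and to the ring oxygen on the other. C6 sits on the far side of that same oxygen. When C1 lets go of C7 and takes hold of C6, the oxygen, C1 and C6 make up a three-membered lactone ring, and the chain of C3, C7 and N5 is left outside it as a cumulated unit. That is the product `C[C:3]([CH:6]1O[C:1]1=O)=[C:7]=[NH:5]`. In the drawing, C7-C3 rises to a double bond and C3-C6 drops to a single bond. At the saddle point four of the five labelled atoms form a ring, and one bond that changes only in its computed order, C7-N5, lies outside that ring.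

For a chemist who reads a barrier in a paper, the questions are practical. How high is the climb for this carbonyl shift? What does each of the other levels give on the same set of optimised structures? How many kilocalories does the dispersion term contribute?

A word on conventions comes before any number: energies are given in electronic energy at B3LYP-D3(BJ)/def2-SVP in the gas phase, unless something else is named, and a barrier is counted from the minimum at the reactant end of the path.

For the height of the climb, the barrier in electronic energy above the minimum at the reactant end of the path in the gas phase, always with the saddle point and the minima on both sides as optimised at B3LYP-D3(BJ)/def2-SVP, comes to 89.7 kcal/mol at B3LYP-D3(BJ)/def2-SVP, 89.1 kcal/mol at B3LYP/def2-SVP and 89.4 kcal/mol at M06-2X/def2-TZVP.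

Next come the reaction energies. The geometry's own level yields a reaction energy in electronic energy between the minima at the two ends of the path at B3LYP-D3(BJ)/def2-SVP in the gas phase that comes to 40.9 kcal/mol. With the dispersion term left out, the calculation finds a reaction energy in electronic energy between the minima at the two ends of the path at B3LYP/def2-SVP//B3LYP-D3(BJ)/def2-SVP in the gas phase that comes to 39.8 kcal/mol. The third level returns a reaction energy in electronic energy between the minima at the two ends of the path at M06-2X/def2-TZVP//B3LYP-D3(BJ)/def2-SVP in the gas phase that comes to 38.2 kcal/mol.

Now the shifts. As for the dispersion term, at B3LYP-D3(BJ)/def2-SVP, in electronic energy, the D3(BJ) dispersion term moves the barrier, counted from the minimum at the reactant end of the path, by 0.7 kcal/mol, which counts as about the same. As for the third level, set against B3LYP-D3(BJ)/def2-SVP, M06-2X/def2-TZVP//B3LYP-D3(BJ)/def2-SVP moves the barrier, counted from the minimum at the reactant end of the path, by 0.3 kcal/mol, which counts as about the same, both in electronic energy in the gas phase.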